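Which bonds change between the labelled atoms in `COC(=O)[C:10]1=[C:6](c2ccccn2)[N:2](C)[C:5](=[O:8])[C:4]1=[O:3]>>COC(=O)[C:10](/[C:6](c1ccccn1)=[N:2]/C)=[C:4]=[O:3].[C-:5]#[O+:8]`, and what barrier does this step have? The reactant is built on a five-membered ring of C10, C6, N2, C5 and C4. C10 bears a methyl ester group, C6 bears a pyridine ring joined through the carbon next to the pyridine nitrogen, and N2 bears a methyl group. C5 carries the carbonyl oxygen O8, C4 carries the carbonyl oxygen O3, and these two carbonyl carbons are bonded to each other. C10 and C6 are joined by the one carbon-carbon double bond of the ring. As drawn, from left to right, this step is a loss of carbon monoxide from a pyrrole-2,3-dione to an imidoylketene.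

The atom that leaves the ring is C5, with O8 still on it. C5 is held in the ring by two single bonds, one to N2 and one to C4: N2-C5 breaks and C5-C4 breaks. These are the two bonds lost, and no bond forms between atoms that were apart in the reactant. The remaining changes are changes of order. N2-C6 rises to a double bond, which makes an imine with the methyl group on N2 and the pyridine ring on C6. C10-C6 drops to a single bond. C4-C10 rises to a double bond, and C4, which has O3 on it by a bond drawn double on both sides, is now the ketene carbon, with the ester group on C10. C5-O8 rises to a triple bond, drawn with a formal negative charge on C5 and a formal positive charge on O8. One molecule gives two, and the open chain has no ring left apart from the pyridine.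

Barriers from the reactant at its lowest located minimum, in electronic energy, in the gas phase, on geometries optimised at B3LYP-D3(BJ)/def2-SVP. This step's barrier is 43.3 kcal/mol at M06-2X/def2-TZVP and 43.3 kcal/mol at ωB97M-V/def2-TZVP: it moves by 0.0 kcal/mol. That move has a median of +0.1 kcal/mol in its class (84 steps computed alike) and runs from -0.3 kcal/mol to +0.5 kcal/mol in eight of ten: this step lies inside that span. A small median move, +0.1 kcal/mol: on a next step of this class computed alike allow for 0.4 kcal/mol around the barrier at M06-2X/def2-TZVP with the median added: so near the sum came to the barrier at ωB97M-V/def2-TZVP in eight of ten or more of these steps. On this step itself 43.3 kcal/mol with the median added gives 43.4 kcal/mol, 0.1 kcal/mol from the 43.3 kcal/mol at ωB97M-V/def2-TZVP: within that allowance.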